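`COC(=O)CC/[C:7]([CH2:1]CC(=O)OC)=[O+:2]/[O-:3]`

H1-O3 has to be made and H1-C1 has to be broken, and the whole change as drawn is `COC(=O)CC/[C:7]([CH2:1]CC(=O)OC)=[O+:2]/[O-:3]>>COC(=O)CC/[C:7](=[CH:1]/CC(=O)OC)[O:2][OH:3]`. As drawn, from left to right, this step is a 1,4-shift of a hydrogen from the syn alkyl group of a carbonyl oxide to its end oxygen.

As a synthetic chemist, I start with what is on the left. The central carbon of the carbonyl oxide, C7, is bonded to two carbon chains and is drawn with a double bond to O2. O2 carries the formal plus charge and has a single bond to O3, which carries the formal minus charge. The two chains are drawn alike: each runs through two methylene carbons to a methyl ester group. C1 is the methylene carbon of one chain that is bonded directly to C7, and it holds two hydrogens, one of them named H1. Its other neighbour is the methylene carbon next to that chain's ester group. Counting along the drawing from the hydrogen's old home to its new one, the path runs from C1 through C7 and O2 to O3.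

The charges disappear from the drawing as the electrons are reorganised. C1-C7 rises to a double bond, and C7-O2 drops to a single bond. The product is a neutral hydroperoxide: C7 bears O2, O3 bears the former H1, and C1 keeps one hydrogen in the new carbon-carbon double bond.

Gas phase, electronic energies, barriers from the reactant at its lowest located minimum; the geometries come from B3LYP-D3(BJ)/def2-SVP. This step's barrier is 18.1 kcal/mol at B3LYP/def2-SVP and 18.3 kcal/mol at B3LYP-D3(BJ)/def2-SVP: it moves by +0.2 kcal/mol. Of its class 52 steps are computed alike: for them that move has a median of +0.2 kcal/mol, and eight of ten lie between -0.6 kcal/mol and +1.9 kcal/mol: this step lies inside that span. Between B3LYP/def2-SVP and B3LYP-D3(BJ)/def2-SVP the class's median move is small, +0.2 kcal/mol: on a next step of this class computed alike it is the allowance that counts: 1.7 kcal/mol around the barrier at B3LYP/def2-SVP with the median added, as in eight of ten or more of these steps. With nothing added this step's barriers at B3LYP/def2-SVP and at B3LYP-D3(BJ)/def2-SVP lie 0.2 kcal/mol apart; once the median is added the distance is 0.0 kcal/mol (the sum: 18.3 kcal/mol): within the allowance. This step belongs to the 52 steps counted.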